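The reaction `COC(=O)[C@:2]12[C@@H](c3ccco3)C[C@H:7]([CH:9]=[CH:8]1)[O:5][C:3]2=O>>COC(=O)[C:2]1=[CH:8][CH:9]=[CH:7]C[C@@H]1c1ccco1.O=[C:3]=[O:5]` has two bonds to break, C2-C3 and C7-O5. As drawn, from left to right, this step is a retro-Diels-Alder loss of carbon dioxide from the bicyclic adduct of a 2-pyrone and an alkene. The reactant is a bicyclic lactone in which the bridgehead carbons C2 and C7 are linked by three bridges of two atoms each. One bridge is the carbon-carbon double bond between C8 and C9, with C8 bonded to C2 and C9 bonded to C7. A second is the lactone unit: C3, the carbonyl carbon, is bonded to C2, and O5, the ring oxygen, is bonded to C7. The third bridge consists of two unlabelled saturated carbons: a methine carbon on C2, which carries a furan ring through the furan carbon next to the furan oxygen, and a methylene carbon on C7. C2 also carries the methyl ester group and has no hydrogen, while C7, C8 and C9 carry one hydrogen each. Two molecules stand on the product side. One is carbon dioxide, `O=[C:3]=[O:5]`, with C3 as its central carbon: O5-C3 rises to a double bond, alongside the carbonyl oxygen that C3 bears in the lactone. The other, `COC(=O)[C:2]1=[CH:8][CH:9]=[CH:7]C[C@@H]1c1ccco1`, has a single six-membered carbocycle and is a cyclohexadiene. In this ring C2-C8 rises to a double bond, C9-C7 rises to a double bond, and C8-C9 drops to a single bond. Neither C2 nor C7 is a bridgehead on the product side. One set of geometries, optimised at B3LYP-D3(BJ)/def2-SVP, serves both levels; a reaction energy is the difference between the separate, relaxed molecules of the two sides; the energies are electronic, in the gas phase. From B3LYP/def2-SVP to B3LYP-D3(BJ)/def2-SVP this step's reaction energy goes from -17.7 kcal/mol to -10.1 kcal/mol: a shift of +7.6 kcal/mol. In this class, with 384 steps counted, the median shift is +6.2 kcal/mol and eight of ten fall between +5.5 kcal/mol and +7.2 kcal/mol; this step is among those counted and lies over that span. With a further step of this class in hand, the reaction energy at B3LYP-D3(BJ)/def2-SVP is estimated as the one at B3LYP/def2-SVP plus 6.2 kcal/mol, with a margin of 1.0 kcal/mol, as far as that span reaches from the median; the margin is on the shift between the two levels alone, not on how accurate either level is. On this step: -17.7 kcal/mol plus 6.2 kcal/mol gives -11.5 kcal/mol; at B3LYP-D3(BJ)/def2-SVP the calculation gives -10.1 kcal/mol, 1.4 kcal/mol away, outside the margin.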